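We begin with the bonds made and broken, in the step as drawn: `c1c(S(=O)([C@@H]2Cc3ccccc3C[CH:5]2)=O)ccc(c1)Br.C(OC)(=O)[CH:3]=[CH2:2]>>c1cc(ccc1S([C@H]1[C@@H:5](Cc2c(cccc2)C1)[CH2:2][CH:3]C(OC)=O)(=O)=O)Br`. One bond forms, C5-C2, and no bond breaks; C2-C3 turns into a single bond. The step is an addition of a carbon radical to an alkene with an acceptor group.

Now we look at the groups around the reacting atoms. The substrate has a six-membered ring fused to a benzene ring. C5 is the radical carbon in that ring, and one neighbour of C5 carries the sulfonyl group with its bromophenyl ring. The methyl acrylate offers C2, a methylene end, and C3, which bears the ester group. In the product, the radical carbon is C3.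

So we put our questions on the board. How far apart are C5 and C2 in the transition state? What has become of C2-C3 there? What is the barrier, and where does the step finish?

For the new bond, the calculation finds a C5-C2 length of 2.29 Å in the transition state, beside C5-C2 measuring 1.55 Å at the product end. For the alkene bond, we set three pictures side by side: C2-C3 at 1.33 Å at the start of the path, C2-C3 at 1.35 Å at the transition state and C2-C3 at 1.48 Å at the path's product end.

We turn to the energies: barriers count from the complex of both partners, as gas-phase electronic energy. Both geometries and energies were computed with OrbMol v2, which is a neural network potential. This step has a 4.4 kcal/mol barrier. For the step as a whole, we write down a reaction energy of -25.6 kcal/mol, between the two end minima. The barrier counts from a single conformer and arrangement of the partners, and a lower one is not ruled out. The potential mimics ωB97M-V with def2-TZVPD.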